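Start with the groups on the ring of `C[C@@H:1]1[C:8](=O)[CH:6]=[C:3]1c1ccco1`: a methyl group and a hydrogen sit on C1, a furan ring, joined through the carbon next to its oxygen, sits on C3, a single hydrogen sits on C6, and C8 carries the ketone oxygen. The four ring atoms are C1, C8, C6 and C3, and the carbon-carbon double bond of the ring lies between C6 and C3. On the other side stands the open-chain `C/[CH:1]=[C:3](\c1ccco1)[CH:6]=[C:8]=O`. As drawn, from left to right, this step is an electrocyclic ring opening of a cyclobutenone to a vinylketene. C8-C1 breaks, and that is the one bond gone. No pair of atoms that stood apart in the reactant is joined in the product. C8-C6 rises to a double bond, which leaves C8 with two double bonds, one to oxygen and one to C6. C3-C1 also rises to a double bond, and C6-C3 drops to a single bond. In the reactant C1 is a stereocentre, its four partners being the methyl group, the hydrogen, C8 and C3. In the product C1 is an alkene carbon, and the drawing places the methyl group and the furan ring cis across the C3-C1 double bond. The energies are electronic, in the gas phase; each reaction energy is taken between the minima at the two ends of the path; both levels are run on one set of geometries, from B3LYP-D3(BJ)/def2-SVP. This step's reaction energy is 1.0 kcal/mol at M06-2X/def2-TZVP and 3.2 kcal/mol at ωB97M-V/def2-TZVP, a shift of +2.2 kcal/mol. Among the 127 steps counted for this class, the median shift is +2.6 kcal/mol and eight of ten fall between +2.1 kcal/mol and +3.4 kcal/mol; this step, one of those counted, lies inside that span. For a further step in this class, its reaction energy at M06-2X/def2-TZVP plus 2.6 kcal/mol stands for the one at ωB97M-V/def2-TZVP, usually to within 0.8 kcal/mol, that span's farthest reach from its median; it is the shift's spread that the margin measures: how near either level comes to the true value is another matter. Worked on this step, 1.0 kcal/mol plus 2.6 kcal/mol makes 3.6 kcal/mol; at ωB97M-V/def2-TZVP the calculation gives 3.2 kcal/mol, a gap of 0.4 kcal/mol, inside the margin.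

How often such an estimate holds was counted on some computed cases of the class; for further cases it may hold less often.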